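We begin at the reactant end of the path, with every bond still as drawn, and we write the whole step on the board: `O=[N+]([O-])[c:5]1nc[cH:1][n:3][n:7]1.COc1cccc([C:8]#[CH:2])c1>>COc1cccc(-[c:8]2[c:5]([N+](=O)[O-])nc[cH:1][cH:2]2)c1.[N:3]#[N:7]`. On the left stands a six-membered ring with three nitrogens, and beside it an alkyne carrying a methoxyphenyl group. In the ring, C5 bears the nitro group and is bonded to N7, C1 carries a hydrogen and is bonded to N3, and N3 and N7 are neighbours. In the alkyne, C8 holds the methoxyphenyl group and C2 is the terminal carbon with its hydrogen. Reading across the arrow, two bonds form, C5-C8 and C1-C2, and two break, C5-N7 and N3-C1. Each of the two breaking bonds runs from a carbon that takes a new bond to a nitrogen that ends up in dinitrogen. C5 trades N7 for C8, and C1 trades N3 for C2, which puts the pair C8 and C2 inside the new ring. The nitro group stays on C5.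

The step drawn here, read from left to right, is a Diels-Alder reaction of a triazine or pyridazine with an alkyne in which dinitrogen leaves in the same kinetic step. From the saddle point the path followed at this level leads down to the aromatic ring and dinitrogen and passes the bicyclic adduct's geometry without stopping at a minimum.

Two conventions go on the board next. Unless the sentence names something else, read every energy as electronic energy at B3LYP-D3(BJ)/def2-SVP in the gas phase and every barrier as measured from the complex of the two partners. Alongside it, the bond orders are of Wiberg's kind, in the IAO basis.

We look at C5 and C8, at C1 and C2, and at the ring bonds C5-N7 and N3-C1. 1% into the stretch of the path in which the bonds change, the electronic energy at B3LYP-D3(BJ)/def2-SVP in the gas phase stands at 17.6 kcal/mol above the complex of the two partners; C5-C8 is 2.81 Å long (bond order 0.05), C1-C2 is 2.35 Å long (0.12), C5-N7 is 1.33 Å long (1.42), N3-C1 is 1.34 Å long (1.42).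

How high is the barrier? The calculation gives a 25.2 kcal/mol barrier in electronic energy above the complex of the two partners at B3LYP-D3(BJ)/def2-SVP in the gas phase, and beside it stands a 30.2 kcal/mol barrier in electronic energy above the complex of the two partners at ωB97M-V/def2-TZVP//B3LYP-D3(BJ)/def2-SVP in the gas phase.

Where does the transition state lie? The transition state comes at 11% of the stretch of the path in which the bonds change. And by the bond orders, where does it stand? Early or late is judged here by the bond orders: on average the four forming and breaking bonds have come 19% of their way at the transition state (early under 40%, late over 60%), which makes it early; the place on the way, in per cent of the stretch, is a second measure. Which of the two new bonds has come further at that saddle point? At the transition state, C1-C2 is further along than C5-C8.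

Do the bonds change together or one after the other? Along the path C5-C8 lags behind C1-C2, and along the path C5-N7 lags behind C5-C8. For the two ring bonds, along the path N3-C1 and C5-N7 change together. The path runs in two stages through a single transition state, with no minimum between them. On the forming side, C1-C2 reaches half of its change at 17% of the stretch of the path in which the bonds change, and C5-C8 reaches half of its change at 33% of that stretch. On the breaking side, C5-N7 reaches half of its change at 77% of that stretch, and N3-C1 reaches half of its change at 75% of that stretch.

Now we return to C5-N7 and N3-C1, and read C5-C8 and C1-C2 beside them. 98% into the stretch of the path in which the bonds change, the electronic energy at B3LYP-D3(BJ)/def2-SVP in the gas phase stands at 56.0 kcal/mol below the complex of the two partners; C5-C8 is 1.41 Å long (bond order 1.27), C1-C2 is 1.41 Å long (1.37), C5-N7 is 2.22 Å long (0.11), N3-C1 is 2.32 Å long (0.09). At 98% of that stretch the path is not yet at its end: the energy there lies 37.8 kcal/mol above the minimum at the product end of the path. For the step as drawn, the calculation finds a -93.8 kcal/mol reaction energy in electronic energy between the minima at the two ends of the path at B3LYP-D3(BJ)/def2-SVP in the gas phase.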